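How high is the barrier for the step `OCC[CH:1]1[CH2:8][O:2][CH2:3]1>>[O:2]=[CH2:8].OCC[CH:1]=[CH2:3]`, and what does its transition state look like?

The forecaster reasoned that this was a thermal cycloreversion of a four-membered ring. The ring as drawn holds C1, C8, O2 and C3, with the hydroxyethyl chain on C1. C8 and C3 are the two methylene carbons on either side of O2, and C1 is the one ring carbon that bears a substituent. C1-C8 and O2-C3 break, C8-O2 rises to a double bond in formaldehyde, and C1-C3 rises to a double bond in the terminal alkene.

The forecaster judged that two sigma bonds would be exchanged for two pi bonds, and it reasoned that the step would be uphill. The forecaster argued that a synchronous path through such a ring would be forbidden, and it expected the two bonds to stretch unevenly. C1-C8 was thought to be the weaker bond, and it should stretch the further of the two. The forecaster pictured radical-like character on C1 as that bond stretched, and it expected the chain to help a little there. O2-C3 should be the stronger bond, and it should lag, stretched to a lesser degree. The forecaster argued that both bonds would need to stretch far before the pi bonds could compensate. Because the step would be uphill, the forecaster concluded that the transition state would be late, with the ring essentially opened. The forecaster reasoned that the chain on C1 would lower the barrier a little from that of the parent ring.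

With that reasoning laid out, the calculation comes next. What follows is electronic energy at M06-2X/def2-TZVP on geometries from B3LYP-D3(BJ)/def2-SVP in the gas phase wherever nothing else is named, with each barrier counted from the minimum at the reactant end of the path. For the step as a whole the calculation gives an 11.0 kcal/mol reaction energy in electronic energy between the minima at the two ends of the path at M06-2X/def2-TZVP//B3LYP-D3(BJ)/def2-SVP in the gas phase. The climb itself comes next. Keeping the structures of the saddle point and of the minima on both sides as B3LYP-D3(BJ)/def2-SVP gave them, the barrier in electronic energy above the minimum at the reactant end of the path in the gas phase is 67.3 kcal/mol at B3LYP-D3(BJ)/def2-SVP, 69.3 kcal/mol at ωB97M-V/def2-TZVP and 71.1 kcal/mol at M06-2X/def2-TZVP. For the height of the climb, the blind forecast of 62.0 kcal/mol for the barrier in electronic energy above the minimum at the reactant end of the path at M06-2X/def2-TZVP//B3LYP-D3(BJ)/def2-SVP in the gas phase came out 9.1 kcal/mol too low.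

What motion carries the molecule across the saddle point? The saddle point has a single imaginary frequency of 1156i cm-1, and the path runs in one stage. Of the stretching of the two breaking bonds in the imaginary mode, C1-C8 makes up 64%.

How far do the two breaking bonds stretch? The optimised reactant has C1-C8 measuring 1.54 Å at the reactant end of the path, and the saddle point has C1-C8 measuring 1.90 Å at the transition state. The forecast of 2.20 Å for C1-C8 came out 0.30 Å too long. Across the ring, the same two structures have O2-C3 measuring 1.44 Å at the reactant end of the path and O2-C3 measuring 2.14 Å at the transition state. Turning to the carbon-oxygen distance, the forecast of 1.92 Å for O2-C3 came out 0.22 Å too short.

Bond orders are Wiberg bond orders in the IAO basis and charges are IAO charges, at B3LYP-D3(BJ)/def2-SVP. What do the atoms of the departing fragment carry? In the unit that leaves as formaldehyde, the calculation has O2 with a charge of -0.43 e at the reactant end of the path and O2 with a charge of -0.56 e at the transition state. Its carbon shows C8 with a charge of -0.02 e at the reactant end of the path and C8 with a charge of 0.12 e at the transition state.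

How far have the bonds changed at the saddle point? The two ring bonds that break carry a C1-C8 bond order of 0.50 and an O2-C3 bond order of 0.34. The other two bonds of the ring carry a C1-C3 bond order of 1.28 and a C8-O2 bond order of 1.35. C1-C8 stands at 50% of its change in bond order, and O2-C3 stands at 65% of its change in bond order. On average the two breaking bonds stand at 57% of their change in bond order, with a synchronicity of 0.87 at the transition state. As to the look of the saddle point, the blind forecast that the transition state would be late does not hold: this is a central transition state.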